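How far along its path does the saddle point of this step lie, and where does that stand among other steps of its kind?

Let us begin with the groups that the drawing puts on and beside the reacting atoms: `CC(C)(C)[C@H]1C[C@H:7]2[CH:8]=[N:3][C@@H:6]1[N:1]=[N:2]2>>CC(C)(C)[C@H]1C[CH:7]=[CH:8][N:3]=[CH:6]1.[N:2]#[N:1]`. C6 carries one hydrogen, and one of its neighbours is an unlabelled ring carbon that bears the tert-butyl group. C7 also carries one hydrogen, and its neighbour on that side is a methylene group, which is joined in turn to the carbon with the tert-butyl group. C8 carries one hydrogen as well. N1, N2 and N3 carry no group at all. The tert-butyl group is thus the one substituent in the whole molecule, and it stands next to C6, while C7 has the methylene group beside it.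

As drawn, from left to right, this step is a retro-Diels-Alder loss of dinitrogen from the bicyclic adduct of an azine and an alkene.

Now read the reactant as a frame. C6 and C7 are its two bridgehead carbons, and three bridges join them. One bridge is N1 and N2, linked by a double bond. A second is N3 and C8, also linked by a double bond. The third is the pair of saturated carbons, the one with the tert-butyl group and the methylene group. Any two bridges, with the two bridgehead carbons, make a six-membered ring.

Two bonds break in this step: C7-N2 and N1-C6. Those two bonds are all that hold N1 and N2 to the frame, so these atoms leave as dinitrogen, `[N:2]#[N:1]`, and N2-N1 rises to a triple bond. In the remaining ring, `CC(C)(C)[C@@H]1[CH:6]=[N:3][CH:8]=[CH:7]C1`, C7-C8 rises to a double bond, C6-N3 rises to a double bond, and N3-C8 drops to a single bond. Walk round that ring and you pass C6, N3, C8, C7, the methylene group and the carbon with the tert-butyl group: six atoms, one of them nitrogen. Each of these changes lies between atoms that are already bonded in the reactant. The saturated bridge stays as drawn. Both breaking bonds belong to the same step, and the question now is how far they have come at the saddle point.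

Counted from the minimum at the reactant end of the path, the energies are electronic, at B3LYP-D3(BJ)/def2-SVP in the gas phase; how far a bond has come is measured by the share made of its change in Wiberg bond order from end to end of the path. The step has a barrier of 7.5 kcal/mol and a reaction energy of -32.0 kcal/mol. The saddle point in numbers: C7-N2 1.86 Å (bond order 0.56) and N1-C6 1.79 Å (bond order 0.59). 39%: so far, on the mean, the two breaking bonds have come at the saddle point; over 376 steps of the class, computed alike, the median is 39%, and the middle eight tenths run from 36% to 42%: this step lies inside that span. These steps split at their median reaction energy, -35.3 kcal/mol: the more downhill half has its saddle points at a median of 38%, the other half at 39%: within a point of each other: in this class the two halves do not part; this step is of the less downhill half. Three classes, computed alike and ordered by their median reaction energies, each with that median and, behind it, the median of how far the bonds have come at its saddle points: this step's own class, 376 steps: -35.3 kcal/mol, 39%; 407 steps of the kind a 1,3-dipolar cycloaddition of a nitrone to an alkene: -20.2 kcal/mol, 39%; 78 steps of the kind a [2,3]-sigmatropic rearrangement of a propargylic sulfenate to an allenyl sulfoxide: +4.1 kcal/mol, 50%. In this step's class the bonds have come within 3 points of the class's median in eight of ten or more of the steps: so much to allow for on a next step of the class. At the more reliable ωB97M-V/def2-TZVP the median reaction energy for the [2,3]-sigmatropic rearrangement of a propargylic sulfenate to an allenyl sulfoxide would be about -4 kcal/mol in place of +4.1 kcal/mol, so over half of the steps counted for it are downhill, not uphill.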